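`N#CC[C:3]1=[C:2](C(F)(F)F)[C@@H:5]2CC[C@H:9]1[C:6]2=[O:1]>>N#CC[C:3]1=[CH:9]CC[CH:5]=[C:2]1C(F)(F)F.[C-:6]#[O+:1]`

`CCC[C:3]1=[C:2](C(F)(F)F)[C@H:5]2CC[C@@H:9]1[C:6]2=[O:1]>>CCC[C:3]1=[CH:9]CC[CH:5]=[C:2]1C(F)(F)F.[C-:6]#[O+:1]`

The two reactions shown share their class: either one, taken from left to right as drawn, is a cheletropic loss of carbon monoxide from a cyclic ketone to a diene.

The two structures differ at one position, C3: the cyanomethyl member bears a cyanomethyl group there, a methylene carbon joined to a cyano group, and the propyl member bears a propyl group, a chain of three carbons. On the left-hand side of each reaction stands a single molecule, a bicyclic ketone in which a carbonyl group bridges a six-membered ring. In this ketone the carbonyl carbon C6 is bonded to the ring atoms C5 and C9, and C2-C3 is the double bond of the ring. On the right-hand side stand two molecules: a six-membered ring with two double bonds, the diene, and carbon monoxide. The carbon monoxide consists of C6 and O1, with a formal negative charge on C6 and a formal positive charge on O1. For both members the account of the bonds is the same. C5-C6 and C9-C6 break, and the ring loses its bridge. C5-C2 and C3-C9 each rise to a double bond, and C2-C3 drops to a single bond. C6-O1 is drawn as a double bond on the left-hand side and as a triple bond on the right-hand side. The varied group stands on C3 on both sides, and so on an atom whose bonds change. C3 is an end of the C2-C3 double bond in the ketone and an end of the C3-C9 double bond in the diene.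

One definition serves both members: right-hand side less left-hand side, taken between the separate, relaxed molecules of the two sides; gas phase and electronic energy are common to the four reaction energies; the four numbers rest on the structures optimised at B3LYP-D3(BJ)/def2-SVP; lower means more negative or less positive, and a lower member is named only where the two differ by more than 1.0 kcal/mol.

The cyanomethyl member has a reaction energy of 9.5 kcal/mol at B3LYP-D3(BJ)/def2-SVP, the propyl member one of 12.3 kcal/mol, so that the cyanomethyl member lies 2.8 kcal/mol lower.

The cyanomethyl member's reaction energy at B3LYP-D3(BJ)/def2-TZVP amounts to 3.6 kcal/mol, the propyl member's to 6.5 kcal/mol: a difference of 2.9 kcal/mol, and the cyanomethyl member lies lower.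

Subtracting the cyanomethyl member's reaction energy from the propyl member's gives the energy of a formal exchange: the propyl member's reaction forwards, the cyanomethyl member's backwards.

The step from B3LYP-D3(BJ)/def2-SVP to B3LYP-D3(BJ)/def2-TZVP changes the reaction energy of the cyanomethyl member by -5.9 kcal/mol and that of the propyl member by -5.8 kcal/mol; with its sign, the difference is +2.8 kcal/mol before and +2.9 kcal/mol after the change, 0.1 kcal/mol apart.

For this class the count runs over 320 pairs, which draw on 264 reactions: signs aside, the median is 6.2 kcal/mol for a reaction energy's shift and 0.3 kcal/mol for a difference's change, and 0.7 kcal/mol bounds the change in eight pairs out of ten; a lower member can be named at B3LYP-D3(BJ)/def2-SVP in 192 pairs: at B3LYP-D3(BJ)/def2-TZVP the same member is lower in 162, the other in 1, and the call is too close in 29; that count includes this pair.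

In the case of one more pair from this class, the difference at B3LYP-D3(BJ)/def2-SVP is kept as the estimate at B3LYP-D3(BJ)/def2-TZVP, with 0.7 kcal/mol either way covering eight cases out of ten; in 162 of the 192 ranked pairs the lower member stays the same; for a single reaction energy the median shift is 6.2 kcal/mol, two times the difference's 0.3 kcal/mol or more; the 0.7 kcal/mol reflects how the differences scatter, not how accurate either level is.

For this pair the rule is off by 0.1 kcal/mol, a miss within the 0.7 kcal/mol that covers eight pairs in ten; and the cyanomethyl member keeps the lower reaction energy from B3LYP-D3(BJ)/def2-SVP to B3LYP-D3(BJ)/def2-TZVP.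

How often such an estimate holds was counted on some computed cases of the class; for further cases it may hold less often.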